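`Fc1cc(F)cc(/[C:2]([CH:4]=[CH2:11])=[CH:1]/[CH:3]=[CH:5]\[CH3:6])c1>>Fc1cc(F)cc([C:2](=[CH:4]/[CH3:11])/[CH:1]=[CH:3]\[CH:5]=[CH2:6])c1`

`CCOC(=O)/[C:2]([CH:4]=[CH2:11])=[CH:1]/[CH:3]=[CH:5]\[CH3:6]>>CCOC(=O)[C:2](=[CH:4]/[CH3:11])/[CH:1]=[CH:3]\[CH:5]=[CH2:6]`

As drawn, from left to right, either reaction is a [1,7]-sigmatropic hydrogen shift.

The single change between the two structures is the group on C2: a 3,5-difluorophenyl group in the 3,5-difluorophenyl member, an ethoxycarbonyl group in the ethoxycarbonyl member. In the 3,5-difluorophenyl member this group is a benzene ring bound to C2 through one ring carbon, with fluorine atoms on the two positions meta to that carbon. In the ethoxycarbonyl member C2 bears the carbonyl carbon of an ethyl ester. The rest of the two reactants is identical. Each is an open chain of seven carbon atoms, read C11, C4, C2, C1, C3, C5, C6, with three conjugated double bonds, C4-C11, C1-C2 and C5-C3, and with C6 as a methyl carbon that carries H6 among its three hydrogens. In both reactions H6-C6 breaks and H6-C11 forms, carrying H6 from one end of the chain to the other. In the same step C4-C11, C1-C2 and C5-C3 each drop to a single bond, while C2-C4, C3-C1 and C6-C5 each rise to a double bond. The changed group stands on a carbon of the chain that exchanges no hydrogen: C4 stands between C2 and C11, and C1, C3 and C5 stand between C2 and C6. C2 itself belongs to two of the bonds that change, C1-C2 and C2-C4. The products are again conjugated trienes, with C11 as the methyl carbon, C6 as a methylene end and the group on C2.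

A barrier means, for both members, the height above the reactant at its lowest located minimum; the barriers are told in electronic energy, in the gas phase; two barriers that lie 1.0 kcal/mol or less apart count as too close to call; the geometries come from B3LYP-D3(BJ)/def2-SVP for both levels.

The 3,5-difluorophenyl member comes to a barrier of 21.7 kcal/mol at B3LYP-D3(BJ)/def2-SVP, the ethoxycarbonyl member to one of 20.7 kcal/mol; at 1.0 kcal/mol apart the two are too close to call.

At B3LYP-D3(BJ)/def2-TZVP the calculation gives 23.7 kcal/mol for the 3,5-difluorophenyl member and 22.3 kcal/mol for the ethoxycarbonyl member; the ethoxycarbonyl member's is the lower by 1.4 kcal/mol.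

The change from B3LYP-D3(BJ)/def2-SVP to B3LYP-D3(BJ)/def2-TZVP moves the 3,5-difluorophenyl member's barrier by +2.0 kcal/mol and the ethoxycarbonyl member's by +1.6 kcal/mol; the ethoxycarbonyl member's barrier less the 3,5-difluorophenyl member's makes a gap of -1.0 kcal/mol before the change and of -1.4 kcal/mol after, a move of 0.4 kcal/mol.

Across 164 counted pairs of 66 reactions in this class, 2.1 kcal/mol is the median size of a barrier's move and 0.2 kcal/mol that of a gap's; eight of ten gaps move by 0.4 kcal/mol or less; of the 102 pairs whose gap is called at B3LYP-D3(BJ)/def2-SVP, the order is kept at B3LYP-D3(BJ)/def2-TZVP by 89, turned round by none and too close to call for 13; this pair is one of those counted.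

With a further pair of the class in view, take the gap at B3LYP-D3(BJ)/def2-SVP as the estimate of the gap at B3LYP-D3(BJ)/def2-TZVP, usually to within 0.4 kcal/mol; against a gap's 0.2 kcal/mol, a barrier's own median move is 2.1 kcal/mol: twice as much or more; these numbers are on the change of level alone, not on how true either level is.

With 0.4 kcal/mol, the move of this pair's gap lies within the 0.4 kcal/mol that eight of ten keep; at B3LYP-D3(BJ)/def2-SVP the two are too close to call; at B3LYP-D3(BJ)/def2-TZVP the ethoxycarbonyl member has the lower barrier.

How often such an estimate holds was counted on some computed cases of the class; for further cases it may hold less often.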